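How far along its path does the saddle point of this step lie, how does that go with the reaction energy, and does this step go with its class?

At the reactant end of the path, before any bond has started to change, the molecule is an open-chain cation with five carbons in a row and the positive charge drawn on the central carbon. The reaction as drawn is `CC/[CH:9]=[CH:3]/[C+](C(C)(C)C)[CH:7]=[CH2:1]>>CC[C@H:9]1[CH2:1][CH+:7]C(C(C)(C)C)=[CH:3]1`. As drawn, from left to right, this step is a 4 pi electrocyclic ring closure of a pentadienyl cation.

Read along the chain of the reactant, the five carbons run C9, C3, the unlabelled central carbon, C7 and C1. C3 and C9 share one double bond, and C7 and C1 share the other, so each arm of the cation carries an alkene. The two ends of the chain, C1 and C9, are the atoms that become bonded. C1 is a methylene end with two hydrogens. C9 carries one hydrogen and an ethyl group. C3 and C7 each carry one hydrogen, and both are joined to the central carbon, which bears a tert-butyl group. That group stands next to C3 and next to C7.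

The product is `CC[C@@H:9]1[CH:3]=C(C(C)(C)C)[CH+:7][CH2:1]1`, a five-membered carbocycle whose ring runs C1, C7, the central carbon, C3 and C9. The new bond C1-C9 forms between the two ends of the chain. C1-C7 drops to a single bond. C3-C9 drops to a single bond. No bond breaks in this step. In the product, C1 is a ring methylene with C7 and C9 as its neighbours. C9 has the ethyl group, one hydrogen and the ring neighbours C1 and C3, which makes it a stereocentre as drawn. The positive charge is now drawn on C7, which keeps its one hydrogen. The one double bond left in the drawing runs from the central carbon to C3, so the tert-butyl group sits on an alkene carbon of the ring. The species at both ends of the path are cations with the same atoms.

Counted from the minimum at the reactant end of the path, the energies are electronic, at B3LYP-D3(BJ)/def2-SVP in the gas phase; how far a bond has come is measured by the share made of its change in Wiberg bond order from end to end of the path. 9.0 kcal/mol is the barrier, -11.2 kcal/mol the reaction energy. The saddle point has C1-C9 at 2.14 Å (bond order 0.40). The 55 steps of its class, computed alike, have a median of 29% for how far the forming bond has come at the saddle point, and eight of ten lie between 20% and 44%; here it is 37%: this step lies inside that span. These steps split at their median reaction energy, -19.9 kcal/mol: the more downhill half has its saddle points at a median of 26%, the other half at 40%: in this class the bonds have come less far at the saddle points of the more downhill steps; this step is of the less downhill half. Three classes computed alike, in the order of their median reaction energies, each with that median and with the median of how far the bonds have come at its saddle points: an addition of a singlet carbene to an alkyne (a cyclopropene forms), 83 steps: -66.5 kcal/mol, 25%; this step's class, 55 steps: -19.9 kcal/mol, 29%; a Nazarov cyclisation, 48 steps: -4.2 kcal/mol, 43%. In this step's class the bonds have come within 15 points of the class's median in eight of ten or more of the steps: so much to allow for on a next step of the class; less far the more downhill that next step is.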